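On both sides of this step every bond stays in place: the aryl ring with its bromine and two methoxy groups, the oxadiazole attached to it, and the methyl on the ring nitrogen all keep their links. Here is the molecule: `COc1cc(Br)cc(-c2no[c:6]([CH:4]3[CH2:2][CH2:8][N:3]([CH3:7])[CH2:1][CH2:5]3)n2)c1OC`. The moving part is the saturated ring C5-C1-N3-C8-C2-C4, which carries the methyl C7 on N3 and the oxadiazole carbon C6 on C4. What happens here is a piperidine ring moving out of its chair. In the chair, C7 on N3 is axial and C6 on C4 is equatorial. The path starts from this chair, which need not be the lower one. From the chair the ring goes over to a twist-boat. Both geometries and energies rest on OrbMol v2 (a neural network potential).

The forecaster looked at the drawing and saw a starting chair that was not the best one, with the methyl on N3 pressed against the axial hydrogens on C2 and C5 while the heterocycle on C4 sat out of the way. That raised start was taken to pull both answers down compared with an ordinary ring. The forecaster began from the plain carbon ring and then trimmed its barrier a little, reasoning that torsions around the N3 bonds were softer than those around carbon-carbon bonds and that the nitrogen could flatten slightly. On the way up, the methyl was thought to move away from those hydrogens and shed part of its strain, and in the twist-boat to reach a roomier place and lose most of it. The heterocycle on C4 was expected to find a pseudo-equatorial seat at little cost, and the aromatic ring with its methoxy groups was treated as a remote spectator. The forecaster therefore settled on a barrier somewhat under that of the carbon ring and an end point above the start by less than the usual gap.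

Here is what the calculation gave. Gas-phase electronic energy is meant, counted from the starting form. The climb out of the chair takes an 11.0 kcal/mol barrier. The path started from a single starting conformer. The guess for the barrier, 9.0 kcal/mol, turned out 2.0 kcal/mol too low. The ring's puckering amplitude moves from 0.56 Å through 0.55 Å in the transition structure to 0.78 Å. The angle sum at N3 reads 337° at the saddle, against about 335° in the chair and about 335° in the twist-boat. The potential was trained to match ωB97M-V/def2-TZVPD. Now to the far end of the step. The second minimum sits 4.7 kcal/mol above the first. The ring then faces a barrier of 6.3 kcal/mol for the way back. On the end minus the start the forecaster named 3.5 kcal/mol, which is 1.2 kcal/mol too low. The opposite chair lies beyond this step and was not computed.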